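I start with what the forecaster could see. It had the drawn structures, the list of bonds that change, the method and the medium. It had no energy, no distance, no bond order. The whole step is `C[C:4](=O)[CH:6](C)[C:9](=O)[NH2:2]>>C[CH:6]=[C:9]=O.C[C:4](=O)[NH2:2]`.

Let me read the drawing myself. The reactant `C[C:4](=O)[CH:6](C)[C:9](=O)[NH2:2]` has a ketone carbon, C4, and an amide carbon, C9, both attached to C6. N2 sits on C9. In the products N2 sits on C4. So C4-N2 forms. C6-C4 breaks. C9-N2 breaks. The four atoms N2, C4, C6 and C9 make the ring of the transition state. What leaves is `CC=C=O` on one side and `CC(N)=O` on the other.

Now the forecast. The forecaster pictured the nitrogen lone pair attacking the ketone carbon. It reasoned that C4 would turn tetrahedral as the new bond tightened, and that this would push C6 out as a carbanion-like fragment. The forecaster thought that the neighbouring carbonyl on C9 would steady the departing C6. The forecaster judged a four-centre process with a neutral nitrogen and no outside help to be intrinsically costly. It reasoned that the ketene product should also lie high in energy, so the barrier was expected to be large. For the geometry, the forecaster expected the new bond to nitrogen to be partly made but still long. It expected the breaking bond between C6 and C4 to be stretched beyond a normal single bond. The forecaster held that making and breaking would be comparably advanced, so the transition state should sit in the middle of the path.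

Now the calculation. Geometry comes before anything else. At the saddle point the calculation gives 1.69 Å for C4-N2 and 2.18 Å for C6-C4 and 1.55 Å for C9-N2 at the transition state. For reference, the calculation gives a C6-C4 distance of 1.53 Å at the reactant end of the path and a C9-N2 distance of 1.36 Å. The new bond ends with a C4-N2 distance of 1.37 Å at the product end of the path. The saddle point carries a single imaginary frequency of 416i cm-1.

How far has each bond gone? A convention is needed here: charges are IAO charges and bond orders are Wiberg bond orders in the IAO basis, at B3LYP-D3(BJ)/def2-SVP. By that count, C4-N2 has made 52% of its change in bond order at the transition state. Next, C6-C4 has made 63% of its change in bond order. And C9-N2 has made 37% of its change in bond order. Over the set, on average the three forming and breaking bonds stand at 50% of their change in bond order. The calculation also gives a synchronicity of 0.86 at the transition state, and the path has a single stage.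

Does charge collect on the carbon that is let go? The calculation gives a charge of -0.20 e on C6 at the reactant end of the path and then a charge of -0.30 e on C6 at the transition state.

Now I need the height. The convention: energies are given in electronic energy at ωB97M-V/def2-TZVP//B3LYP-D3(BJ)/def2-SVP in the gas phase, unless something else is named, and a barrier is counted from the minimum at the reactant end of the path. The calculation gives a barrier of 63.8 kcal/mol in electronic energy above the minimum at the reactant end of the path at ωB97M-V/def2-TZVP//B3LYP-D3(BJ)/def2-SVP in the gas phase. For the whole step it gives a reaction energy of 25.3 kcal/mol in electronic energy between the minima at the two ends of the path at ωB97M-V/def2-TZVP//B3LYP-D3(BJ)/def2-SVP in the gas phase.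

Now guess by guess. On the height: the blind forecast of 52.0 kcal/mol for the barrier in electronic energy above the minimum at the reactant end of the path at ωB97M-V/def2-TZVP//B3LYP-D3(BJ)/def2-SVP in the gas phase came out 11.8 kcal/mol too low. On the bond to nitrogen: the blind forecast of 1.85 Å for C4-N2 at the transition state came out 0.16 Å too long. On the carbon-carbon bond: the forecast of 1.95 Å for C6-C4 came out 0.23 Å too short. On where the saddle point lies: the blind forecast that the transition state would be central holds: the saddle point is central.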